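Here is the step on our board: `c1cccc(c1SC1C(O[C@@](c2ccccc2F)(CC=1O)c1cs[cH:9][cH:8]1)=O)Cl.[CH3:4]>>S1C=C([C@@H:8]([CH:9]1)[CH3:4])[C@@]1(CC(=C(C(O1)=O)Sc1ccccc1Cl)O)c1ccccc1F`. We begin with the neighbours. C8 carries one hydrogen and sits in the five-membered ring between C9 and the ring carbon that bears the quaternary carbon of the lactone. C9 is bonded to the ring sulfur. C4 is the carbon of the methyl radical. One bond has to form, C8-C4, and C8-C9 becomes single in the product, where C9 carries the unpaired electron.

As drawn, the step is an addition of a small carbon radical to a carbon of a five-membered aromatic ring.

What would we say from the drawing alone? The forecaster reasoned that a small, reactive and nearly neutral radical should give an early, weakly polar transition state. The forecaster thought that breaking up the pi system of this ring should cost less than in benzene. Attack at this beta carbon would be the less favoured mode, and the forecaster argued that the radical on C9 should gain help from the adjacent sulfur alone. The barrier should therefore lie close to that of methyl addition to benzene, or slightly below it. The forecaster judged that the neighbouring quaternary carbon should add only a small penalty. The forming bond should be long in an early, exothermic addition.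

Now we look at the geometry. The computed structure shows C8-C4 at 2.15 Å at the transition state, with C8-C9 measuring 1.39 Å at the saddle. The forecast of 2.29 Å for C8-C4 is 0.14 Å longer than the calculated value. For comparison, we can write up C8-C9 at 1.36 Å in the path's first minimum, and then C8-C4 at 1.54 Å at the path's end with C8-C9 at 1.50 Å at the end of the path.

How high is the climb? For the energies we take the setting: gas-phase electronic energy, with barriers counted from the separate molecules. OrbMol v2 (a neural network potential) gave energies and geometries. The climb comes out as a barrier of 8.9 kcal/mol. The blind forecast of 9.5 kcal/mol for the barrier lies 0.6 kcal/mol over the calculated value. For the whole step we have a -16.5 kcal/mol reaction energy, between the separate, relaxed molecules of the two sides. One initial conformer stands behind the barrier. The potential aims to copy ωB97M-V/def2-TZVPD. To agree with DFT on steps of this kind, the energy of the separated reactants was raised by four tenths of a kcal/mol.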